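All the forecaster had at the start was the reaction as drawn, `CCOc1cccc[n:1]1.N#C[CH2:9][Br:7]>>CCOc1cccc[n+:1]1[CH2:9]C#N.[Br-:7]`. The forecaster reasoned that N1 would attack C9 from the side opposite Br7, and it reasoned that both bond changes would happen in one motion.

What exactly stands on the page? As drawn, from left to right, this step is a Menshutkin-type alkylation of an azine at nitrogen by an alkyl halide. Partner A is `CCOc1cccc[n:1]1`, which bears N1, and partner B is `N#C[CH2:9][Br:7]`, which bears Br7 and C9. The six-membered ring of partner A carries the ethoxy group on the carbon next to N1. In partner B, C9 bears the cyano group and Br7. On the right of the arrow N1 carries a positive charge and bromide stands alone as an anion. The bond N1-C9 forms and the bond C9-Br7 breaks.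

How easy should the attack be? The forecaster thought that the ethoxy group should make N1 somewhat more nucleophilic, which is probably mistaken, as an alkoxy group next to the ring nitrogen tends to lower its nucleophilicity by induction. The same group should also get in the way of the attack, and the forecaster judged that this would partly offset the supposed electronic gain. The cyano group on C9 was thought to speed the displacement. The forecaster reasoned that bromide would be a good leaving group with a weak bond to carbon. The forecaster inferred a value for the barrier from these features.

What should the saddle point look like? The forecaster started from normal lengths for a carbon-bromine bond and a carbon-nitrogen bond. It reasoned that the leaving bond should be stretched and that the forming bond should still be clearly longer than its final value. The forecaster judged a value for each of the two lengths from there. It argued that a good leaving group and an activated carbon would give a transition state roughly symmetric in bond order. The forecaster concluded that this transition state would be central.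

Does the path pause anywhere? The path has a single stage.

How long are the two bonds at the saddle point? For the bond being made, the computed path ends with N1-C9 at 1.48 Å at the product end of the path. The optimised transition state has N1-C9 at 2.13 Å at the transition state, and the forecast of 2.05 Å for N1-C9 is 0.08 Å shorter than the calculated value and counts as a hit. For the bond being broken, the path opens with C9-Br7 at 1.97 Å at the reactant end of the path. Then comes C9-Br7 at 2.43 Å at the transition state, and the forecast of 2.45 Å for C9-Br7 is 0.02 Å longer than the calculated value and counts as a hit.

How high is the climb? Unless something else is named, an energy here is an electronic energy at B3LYP-D3(BJ)/ma-def2-SVP (with p functions on hydrogen) in a conductor-like polarizable continuum model of acetonitrile, and a barrier is counted from the complex of the two partners; the geometries were optimised in that medium too. From the separated molecules the calculation arrives at a barrier in electronic energy above the separated molecules at B3LYP-D3(BJ)/ma-def2-SVP (with p functions on hydrogen) in a conductor-like polarizable continuum model of acetonitrile that comes to 11.3 kcal/mol. The complex gives a barrier in electronic energy above the complex of the two partners at B3LYP-D3(BJ)/ma-def2-SVP (with p functions on hydrogen) in a conductor-like polarizable continuum model of acetonitrile that comes to 14.8 kcal/mol, and the blind forecast of 15.0 kcal/mol for the barrier in electronic energy above the complex of the two partners at B3LYP-D3(BJ)/ma-def2-SVP (with p functions on hydrogen) in a conductor-like polarizable continuum model of acetonitrile lies 0.2 kcal/mol over the calculated value and counts as a hit. One caution: in a basis of this size each partner borrows the other's basis functions once the two are close, which lowers the complex and the transition state by a few kcal/mol against the separated molecules (basis-set superposition).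

And the two ends of the path? The step as a whole has a -19.5 kcal/mol reaction energy in electronic energy between the minima at the two ends of the path at B3LYP-D3(BJ)/ma-def2-SVP (with p functions on hydrogen) in a conductor-like polarizable continuum model of acetonitrile.

Who pays for the climb? The electronic distortion energy of partner B at B3LYP-D3(BJ)/ma-def2-SVP (with p functions on hydrogen) in a conductor-like polarizable continuum model of acetonitrile, 21.8 kcal/mol, is larger than that of partner A, 2.4 kcal/mol. The 2.4 kcal/mol of electronic energy to distort partner A, the 21.8 kcal/mol of electronic energy to distort partner B and the electronic interaction energy of -12.9 kcal/mol between them add up to the barrier of 11.3 kcal/mol in electronic energy above the separated molecules at B3LYP-D3(BJ)/ma-def2-SVP (with p functions on hydrogen) in a conductor-like polarizable continuum model of acetonitrile.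

Which pair of orbitals faces each other across the narrower gap? Partner A has the HOMO of partner A at -6.7 eV and the LUMO of partner A at -1.1 eV. Partner B has the HOMO of partner B at -8.3 eV and the LUMO of partner B at -1.8 eV. The gap from the HOMO of partner A to the LUMO of partner B, 4.9 eV, is smaller than the gap from the HOMO of partner B to the LUMO of partner A, 7.2 eV.

Where has the charge gone at the saddle point? By bond order is meant the Wiberg bond order in the IAO basis, by charge the IAO charge. Partner A has given up 0.33 e of charge at the transition state, and partner B has taken up 0.33 e of charge at the transition state. The attacking atom shows -0.35 e on N1 at the reactant end of the path and -0.20 e on N1 at the transition state. The central carbon shows -0.31 e on C9 at the reactant end of the path and -0.16 e on C9 at the transition state. The bromine shows -0.04 e on Br7 at the reactant end of the path and -0.52 e on Br7 at the transition state.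

How far have the bonds come at the saddle point? The calculation has N1-C9 with a bond order of 0.33 and C9-Br7 with a bond order of 0.50. That is less symmetric in bond order than the forecaster expected. N1-C9 stands at 34% of its change in bond order, and C9-Br7 stands at 49% of its change in bond order. The two forming and breaking bonds have made 42% of their change in bond order on average. The blind forecast that the transition state would be central holds: this is a central transition state.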